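Student: When this nitrone adds to cyclopropene, do the two new bonds close as a pair, and where on the way does the energy peak?

Let us begin with what the drawings show. The first reactant is `CC(C)(C)/[CH:4]=[N+:1](/C)[O-:9]`. Its carbon C4 carries a tert-butyl group and one hydrogen, and it is drawn with a double bond to N1. N1 bears a methyl group and a formal positive charge, and its neighbour O9 bears the formal negative charge. The second reactant is `C1[CH:5]=[CH:8]1`, a ring of three carbons in which C5 and C8 share the double bond and the third carbon is a methylene group. The product is `CC(C)(C)[C@@H:4]1[N:1](C)[O:9][C@@H:8]2C[C@H:5]12`. Comparing the two sides tells us which bonds must change. C4-C5 forms and O9-C8 forms. C4-N1 drops to a single bond, and C5-C8 drops to a single bond as well. The formal charges on N1 and O9 are gone in the product, and the three-membered ring is kept, now fused to the new ring along the bond between C5 and C8. In the transition state the reacting atoms form a ring of five atoms, and the arrangement that was calculated is the exo one.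

That leaves several things open. Where do the atoms stand at the reactant end of the path? Does one of the new bonds run ahead of the other? Where does the transition state lie, and how high is it?

Two conventions are needed to follow the path. For the bonds, bond orders are Wiberg bond orders in the IAO basis and charges are IAO charges. For the energies, energies are given in electronic energy at B3LYP-D3(BJ)/def2-SVP in the gas phase, unless something else is named, and a barrier is counted from the complex of the two partners.

Start at the reactant end and look at the two gaps, from C4 to C5 and from O9 to C8. There, at 1% of the stretch of the path in which the bonds change the electronic energy at B3LYP-D3(BJ)/def2-SVP in the gas phase is 9.5 kcal/mol above the complex of the two partners, with C4-C5 at 2.80 Å (bond order 0.05), O9-C8 at 2.56 Å (0.07).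

Next, where is the top? In the calculation, the transition state comes at 37% of the stretch of the path in which the bonds change. The saddle point stands at a barrier of 15.7 kcal/mol in electronic energy above the complex of the two partners at B3LYP-D3(BJ)/def2-SVP in the gas phase. On the same geometries, the second method gives a barrier of 19.1 kcal/mol in electronic energy above the complex of the two partners at ωB97M-V/def2-TZVP//B3LYP-D3(BJ)/def2-SVP in the gas phase.

Now move past the top and look again at the same two contacts, reading both the distances and the bond orders. Here, at 49% of the stretch of the path in which the bonds change the electronic energy at B3LYP-D3(BJ)/def2-SVP in the gas phase is 13.7 kcal/mol above the complex of the two partners, with C4-C5 at 2.22 Å (bond order 0.44), O9-C8 at 2.08 Å (0.41).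

That brings us back to your question about the pair of new bonds, and the computed bond orders settle it: along the path C4-C5 and O9-C8 change together.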